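Take a look at this step with me: `FC(F)(F)/[N:9]=[CH:4]/[CH:6]=[CH:5]\[CH3:1]>>FC(F)(F)[NH:9]/[CH:4]=[CH:6]\[CH:5]=[CH2:1]`. The forecaster pictured the methyl group and the imine nitrogen on the same side of the chain. It reasoned that the atoms from C1 round to N9 could close into a ring with no isomerization needed beforehand. As drawn, from left to right, this step is a [1,5] sigmatropic shift of hydrogen from a methyl group, cis to the imine carbon and facing the lone pair of nitrogen, to the nitrogen of a 1-azadiene, giving a dienamine.

Now read the drawing along the chain. The trifluoromethyl group stands on N9, N9 is double-bonded to C4, C4 is joined to C6, C6 is double-bonded to C5, and C5 carries the methyl carbon C1. On the right-hand side H1 has left C1 and sits on N9. So the H1-C1 bond breaks and the H1-N9 bond forms. C1-C5 rises to a double bond and C6-C4 rises to a double bond. C5-C6 drops to a single bond and C4-N9 drops to a single bond.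

How high should the climb be, then? The forecaster reasoned that a strong carbon-hydrogen bond would have to be largely loosened at the saddle point, with the new bond to nitrogen only partly made. It thought that the nitrogen lone pair and the polar imine should help the travelling hydrogen somewhat. The forecaster argued that the trifluoromethyl group would make N9 a poorer acceptor of hydrogen. From these points it inferred a figure for the barrier.

Where should the hydrogen stand at the top? The forecaster expected it roughly midway between C1 and N9, with both partial bonds long. It reasoned that a carbon-hydrogen bond was longer than a nitrogen-hydrogen bond at equilibrium, so the breaking bond should be somewhat more stretched than the forming one. The forecaster concluded that the nearly symmetric arrangement would give a central transition state.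

Now to the calculation, and a word on its energies: energies are given in enthalpy at PBE0-D3(BJ)/def2-SVP//B3LYP-D3(BJ)/def2-SVP in the gas phase and a barrier is counted from the minimum at the reactant end of the path, unless something else is named. How high is the climb? The calculation gives a 20.8 kcal/mol barrier at PBE0-D3(BJ)/def2-SVP//B3LYP-D3(BJ)/def2-SVP in the gas phase, in enthalpy, above the minimum at the reactant end of the path. The blind forecast of 35.0 kcal/mol for the barrier in enthalpy above the minimum at the reactant end of the path at PBE0-D3(BJ)/def2-SVP//B3LYP-D3(BJ)/def2-SVP in the gas phase was 14.2 kcal/mol too high. For the step as a whole you have a reaction energy of 1.8 kcal/mol at PBE0-D3(BJ)/def2-SVP//B3LYP-D3(BJ)/def2-SVP in the gas phase, in enthalpy, between the minima at the two ends of the path. The path has a single stage. The saddle point carries a single imaginary frequency of 1781i cm-1. Of the stretching of the two forming and breaking bonds in the imaginary mode, H1-N9 makes up 53%, and of the stretching of the two forming and breaking bonds in the imaginary mode, H1-C1 makes up 47%.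

What about the two bonds to H1? The optimised structures have an H1-C1 distance of 1.10 Å at the reactant end of the path and then an H1-C1 distance of 1.39 Å at the transition state. The forecast of 1.40 Å for H1-C1 was 0.01 Å too long, which counts as a hit. On the nitrogen side you find an H1-N9 distance of 1.34 Å. The forecast of 1.33 Å for H1-N9 was 0.01 Å too short, which counts as a hit. The path closes with an H1-N9 distance of 1.02 Å at the product end of the path.

You need two terms for what comes next: by bond order is meant the Wiberg bond order in the IAO basis, by charge the IAO charge, at B3LYP-D3(BJ)/def2-SVP. Start with the migrating hydrogen, which carries a charge of 0.17 e on H1 at the reactant end of the path and a charge of 0.23 e on H1 at the transition state. On C1 you read a charge of -0.40 e on C1 at the reactant end of the path and a charge of -0.44 e on C1 at the transition state. And the bonds themselves? The two bonds to H1 show an H1-N9 bond order of 0.43 and an H1-C1 bond order of 0.44. Along the chain you find a C1-C5 bond order of 1.39 and a C6-C4 bond order of 1.41, and the remaining pair shows a C5-C6 bond order of 1.43 and a C4-N9 bond order of 1.43. H1-N9 has covered 48% of the way to its product bond order, and H1-C1 has covered 54% of the way to its product bond order. The two forming and breaking bonds have made 51% of their change in bond order on average, with a synchronicity of 0.95 at the transition state. So what does the saddle point look like? The blind forecast that the transition state would be central holds: the transition state is central.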